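Take the structures as drawn, `C[CH2:8][OH:9].c1cc([C:3](C2CC2)=[O:1])co1>>C[CH:8]=[O:9].c1cc([C@H:3](C2CC2)[OH:1])co1`, and ask first which groups sit on the reacting atoms. C3 carries a furan ring and a cyclopropyl group, and it is double-bonded to O1. C8 carries a methyl group and the oxygen O9, and O9 holds H9. Which bonds must change? H8-C3 and H9-O1 form, while H8-C8 and O9-H9 break; C8-O9 rises to a double bond and C3-O1 drops to a single bond.

The step drawn here, read from left to right, is an uncatalysed transfer of two hydrogens from an alcohol to a carbonyl group.

What should this step cost? The forecaster reasoned that the two neutral molecules would have no metal or acid to polarize the carbonyl. The forecaster argued that H8-C8 would have to be largely broken ahead of H8-C3. It thought that the furan ring and the cyclopropyl group would leave C3 less electrophilic than in a simple ketone. For the overall energy, the forecaster reasoned that trading a ketone carbonyl for an aldehyde carbonyl would be uphill. It thought that conjugation with the furan ring and the cyclopropyl group would stabilise the ketone further.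

What has to be fixed before any number can be read? Here the level is ωB97M-V/def2-TZVP//B3LYP-D3(BJ)/def2-SVP in the gas phase, energies are told in electronic energy and a barrier is measured from the separated molecules, save where something else is named. The saddle point then stands at a 31.7 kcal/mol barrier at ωB97M-V/def2-TZVP//B3LYP-D3(BJ)/def2-SVP in the gas phase, in electronic energy, above the separated molecules. The blind forecast of 42.0 kcal/mol for the barrier in electronic energy above the separated molecules at ωB97M-V/def2-TZVP//B3LYP-D3(BJ)/def2-SVP in the gas phase came out 10.3 kcal/mol too high.

Is that bare electronic figure all that has to be known? Counting zero-point energy gives a 28.4 kcal/mol barrier at ωB97M-V/def2-TZVP//B3LYP-D3(BJ)/def2-SVP in the gas phase, in electronic energy with zero-point energy, above the separated molecules. With enthalpy as the measure, the figure is a 27.7 kcal/mol barrier at ωB97M-V/def2-TZVP//B3LYP-D3(BJ)/def2-SVP in the gas phase, in enthalpy, above the separated molecules. The harmonic free energy brings a 40.8 kcal/mol barrier at ωB97M-V/def2-TZVP//B3LYP-D3(BJ)/def2-SVP in the gas phase, in free energy (harmonic, 1 atm), above the separated molecules. Does the handling of the low modes matter? Treated after Grimme, they bring a 41.4 kcal/mol barrier at ωB97M-V/def2-TZVP//B3LYP-D3(BJ)/def2-SVP in the gas phase, in free energy (low modes after Grimme, 1 atm), above the separated molecules. One more choice remains to be examined. A standard state is the reference concentration or pressure to which the free energy of each dissolved species is referred. On the molar standard state, the harmonic treatment brings a 38.9 kcal/mol barrier at ωB97M-V/def2-TZVP//B3LYP-D3(BJ)/def2-SVP in the gas phase, in free energy (harmonic, 1 M), above the separated molecules. With low modes after Grimme, that state brings a 39.5 kcal/mol barrier at ωB97M-V/def2-TZVP//B3LYP-D3(BJ)/def2-SVP in the gas phase, in free energy (low modes after Grimme, 1 M), above the separated molecules.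

Does the answer depend on the level of theory? On the geometries optimised at B3LYP-D3(BJ)/def2-SVP, the saddle point's and those of the minima on both sides, the barrier in electronic energy above the separated molecules in the gas phase comes to 23.2 kcal/mol at B3LYP-D3(BJ)/def2-SVP, 33.5 kcal/mol at B3LYP/6-31G(d), 26.3 kcal/mol at ωB97X-D/def2-SVP, 31.0 kcal/mol at ωB97X-D/def2-TZVP and 31.7 kcal/mol at ωB97M-V/def2-TZVP. Against the geometry's own level, from B3LYP-D3(BJ)/def2-SVP to B3LYP/6-31G(d)//B3LYP-D3(BJ)/def2-SVP the barrier, counted from the separated molecules, rises by 10.3 kcal/mol; both barriers are in electronic energy in the gas phase. Likewise, from B3LYP-D3(BJ)/def2-SVP to ωB97X-D/def2-SVP//B3LYP-D3(BJ)/def2-SVP the barrier, counted from the separated molecules, rises by 3.1 kcal/mol; both barriers are in electronic energy in the gas phase. In the same way, from B3LYP-D3(BJ)/def2-SVP to ωB97X-D/def2-TZVP//B3LYP-D3(BJ)/def2-SVP the barrier, counted from the separated molecules, rises by 7.8 kcal/mol; both barriers are in electronic energy in the gas phase.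

What about a surrounding medium? For the first solvent, the barrier, counted from the separated molecules, rises by 2.8 kcal/mol on the way from the gas phase into a conductor-like polarizable continuum model of acetonitrile, at B3LYP-D3(BJ)/def2-SVP, in electronic energy. Its second model tells the same kind of thing: the barrier, counted from the separated molecules, rises by 2.3 kcal/mol on the way from the gas phase into the SMD (solvation model based on density) continuum model of acetonitrile, at B3LYP-D3(BJ)/def2-SVP, in electronic energy. For the other solvent, the barrier, counted from the separated molecules, rises by 1.6 kcal/mol on the way from the gas phase into a conductor-like polarizable continuum model of toluene, at B3LYP-D3(BJ)/def2-SVP, in electronic energy, and the barrier, counted from the separated molecules, rises by 1.6 kcal/mol on the way from the gas phase into the SMD (solvation model based on density) continuum model of toluene, at B3LYP-D3(BJ)/def2-SVP, in electronic energy.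

Where does the step lead? The step has a reaction energy of 8.3 kcal/mol at ωB97M-V/def2-TZVP//B3LYP-D3(BJ)/def2-SVP in the gas phase, in electronic energy, between the minima at the two ends of the path. It also has a reaction energy of 8.0 kcal/mol at ωB97M-V/def2-TZVP//B3LYP-D3(BJ)/def2-SVP in the gas phase, in electronic energy, between the separate, relaxed molecules of the two sides. The calculation adds a reaction energy of 10.5 kcal/mol at B3LYP-D3(BJ)/def2-SVP in the gas phase, in electronic energy, between the minima at the two ends of the path. On the energy of the whole step, the blind forecast of 7.0 kcal/mol for the reaction energy in electronic energy between the separate, relaxed molecules of the two sides at ωB97M-V/def2-TZVP//B3LYP-D3(BJ)/def2-SVP in the gas phase came out 1.0 kcal/mol too low, which counts as a hit.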